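`COc1ccc([C:2]([CH:6]=[CH2:1])=[CH2:7])cc1.N#C[C:3]#[CH:9]`

What does putting a 4-methoxyphenyl group in place of a methyl group on C2 of the diene do to the barrier and the transition state of its ring closure with a cyano-substituted alkyne?

The alkyne `[CH:9]#[C:3]C#N` carries a cyano group on C3 and a hydrogen on C9. The diene of the 4-methoxyphenyl member is `[CH2:1]=[CH:6][C:2](=[CH2:7])c1ccc(OC)cc1`, and that of the methyl member is `[CH2:1]=[CH:6][C:2](=[CH2:7])C`. In each diene the chain runs C7, C2, C6, C1, with the varied group on C2. The two reactions as drawn are `COc1ccc([C:2]([CH:6]=[CH2:1])=[CH2:7])cc1.N#C[C:3]#[CH:9]>>COc1ccc([C:2]2=[CH:6][CH2:1][CH:9]=[C:3](C#N)[CH2:7]2)cc1` and `C[C:2]([CH:6]=[CH2:1])=[CH2:7].N#C[C:3]#[CH:9]>>C[C:2]1=[CH:6][CH2:1][CH:9]=[C:3](C#N)[CH2:7]1`. C7 joins C3 and C1 joins C9, and a ring of six carbon atoms closes in the product. C1-C9 and C7-C3 form as new bonds. C6-C2 rises to a double bond, while C1-C6 and C2-C7 each drop to a single bond and C3-C9 drops from a triple to a double bond. The varied group therefore sits on an atom that gains no new bond, right next to C7, which does.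

The forecaster reasoned that the alkyne would be the electron-poor partner and that the barrier should fall as the diene became a stronger donor. It thought the methyl group a weak donor. The forecaster expected the 4-methoxyphenyl group to push electron density through its ring onto C2 and the diene ends. The forecaster argued that the aryl group would give up some of its conjugation on the way to the ring, and it expected this loss to offset part of the electronic benefit. The forecaster concluded that the 4-methoxyphenyl member would have the lower barrier, and it put a figure on the gap.

Here the level is ωB97M-V/def2-TZVP//B3LYP-D3(BJ)/def2-SVP in the gas phase, energies are told in electronic energy and a barrier is measured from the separated molecules, save where something else is named. The blind forecast that the 4-methoxyphenyl member would have the lower barrier holds: the barrier in electronic energy above the separated molecules at ωB97M-V/def2-TZVP//B3LYP-D3(BJ)/def2-SVP in the gas phase for the methyl member, 20.0 kcal/mol, is higher than that for the 4-methoxyphenyl member, 17.6 kcal/mol. Going from one member to the other, the barrier in electronic energy above the separated molecules at ωB97M-V/def2-TZVP//B3LYP-D3(BJ)/def2-SVP in the gas phase of the 4-methoxyphenyl member lies 2.4 kcal/mol below that of the methyl member. On the size of this gap, the blind forecast of 2.0 kcal/mol for the gap by which the 4-methoxyphenyl member would lie below the other, both barriers taken in electronic energy above the separated molecules at ωB97M-V/def2-TZVP//B3LYP-D3(BJ)/def2-SVP in the gas phase, came out 0.4 kcal/mol too small, which counts as a hit.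

Now the transition states, for which one convention is needed: by bond order is meant the Wiberg bond order in the IAO basis, at B3LYP-D3(BJ)/def2-SVP. The varied group stands on C2, bonded to C7. The bond to look at now is C7-C3: C7-C3 at the transition state of the 4-methoxyphenyl member, 2.46 Å, is shorter than that bond at the transition state of the methyl member, 2.51 Å. At the other end of the diene, C1-C9 at the transition state of the methyl member, 2.13 Å, is shorter than that bond at the transition state of the 4-methoxyphenyl member, 2.17 Å.

Each member can then be read on its own. In the methyl member, C7-C3 at the transition state of the methyl member, 2.51 Å, is longer than C1-C9, 2.13 Å, and C1-C9 is further along than C7-C3 at the transition state of the methyl member. In the 4-methoxyphenyl member, C1-C9 at the transition state of the 4-methoxyphenyl member, 2.17 Å, is shorter than C7-C3, 2.46 Å.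

As for the position on the path, the transition state is early in both members. For the two forming bonds taken as a pair, the two members are about the same in the mean share of their change in bond order that the two forming bonds have made and the synchronicity, all at the transition state.

Where the step ends, the reaction energy in electronic energy between the separate, relaxed molecules of the two sides at ωB97M-V/def2-TZVP//B3LYP-D3(BJ)/def2-SVP in the gas phase for the methyl member, -69.0 kcal/mol, and that for the 4-methoxyphenyl member, -69.4 kcal/mol, are about the same.

Finally, at the level of the geometries themselves, the barrier in electronic energy above the separated molecules at B3LYP-D3(BJ)/def2-SVP in the gas phase for the 4-methoxyphenyl member, 11.4 kcal/mol, is lower than that for the methyl member, 13.8 kcal/mol.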